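`C[C@@:3]12[C@@H](O[C@@H:6]1[CH3:9])[CH2:5]2`

Student: How high is the barrier for splitting hydrogen out of this bicyclic ether, and how does the number depend on the level named with it?

Tutor: Begin with the bonds. C9-H9 breaks, C5-H5 breaks and C6-C3 breaks, while H9-H5 forms. You can read all of this from the labelled reaction `C[C@@:3]12[C@@H](O[C@@H:6]1[CH3:9])[CH2:5]2>>C[C:3]1=[CH:5][C@@H]1O[CH:6]=[CH2:9].[H][H]`. In the reactant `[CH3:9][C@H:6]1O[C@H]2[CH2:5][C@:3]21C`, C3 carries a methyl group and is bonded to both C5 and C6. C6 bears the methyl group C9 and is bonded to the ring oxygen. H9 is one of the hydrogens on C9, and H5 is one of the two on C5.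

Now take the two hydrogens away and cut the link between C3 and C6. C9-C6 rises to a double bond, which gives a vinyl group on the oxygen. C5-C3 rises to a double bond as well, inside the three-membered carbon ring. The products are `[CH2:9]=[CH:6]O[C@H]1[CH:5]=[C:3]1C` and `[H][H]`. At the saddle point the reacting atoms H9, C9, C6, C3, C5 and H5 form a ring of six atoms.

The structures tell us which bonds change; they give no energy. Here is the convention for what comes next: barriers are counted from the minimum at the reactant end of the path; unless something else is named they are given in electronic energy, in the gas phase, at B3LYP-D3(BJ)/def2-SVP. The saddle point and the minima on either side of it were optimised at B3LYP-D3(BJ)/def2-SVP, and each further level is a single point on those structures.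

Three questions are open. What does the dispersion term do to this barrier? What does going to M06-2X/def2-TZVP do to it? And how high is the barrier at each of the three levels?

Shifts come before barriers. On the dispersion term, at B3LYP-D3(BJ)/def2-SVP, in electronic energy, the D3(BJ) dispersion term lowers the barrier, counted from the minimum at the reactant end of the path, by 2.0 kcal/mol. For the other change of level, set against B3LYP-D3(BJ)/def2-SVP, M06-2X/def2-TZVP//B3LYP-D3(BJ)/def2-SVP raises the barrier, counted from the minimum at the reactant end of the path, by 7.2 kcal/mol, both in electronic energy in the gas phase.

Now the barriers themselves: keeping the structures of the saddle point and of the minima on both sides as B3LYP-D3(BJ)/def2-SVP gave them, the barrier in electronic energy above the minimum at the reactant end of the path in the gas phase is 91.3 kcal/mol at B3LYP-D3(BJ)/def2-SVP, 93.3 kcal/mol at B3LYP/def2-SVP and 98.5 kcal/mol at M06-2X/def2-TZVP.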